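`C=C[N:7]=[N+:4]=[N-:3].c1cc(C[C:2]#[CH:5])co1>>C=C[n:7]1[n:4][n:3][cH:5][c:2]1Cc1ccoc1`

`C=C[N:7]=[N+:4]=[N-:3].FC(F)(F)C[C:2]#[CH:5]>>C=C[n:7]1[n:4][n:3][cH:5][c:2]1CC(F)(F)F`

The two reactions shown share their class: either one, taken from left to right as drawn, is a 1,3-dipolar cycloaddition of an azide to an alkyne.

The 3-furyl member and the trifluoromethyl member share one left-hand partner, an azide whose chain of three nitrogens runs N7, N4, N3, with an ethenyl group on N7. The other molecule on the left-hand side of each member is a terminal alkyne: C5 carries hydrogen, and C2 carries a methylene carbon. The right-hand side of each member is a single molecule with a five-membered ring of N7, N4, N3, C5 and C2. Two bonds are new on the right-hand side of both members, N7-C2 and N3-C5, and these close the ring. No bond is gone from the right-hand side: C2-C5, the triple bond of the alkyne on the left, stands as a ring bond on the right. The one group that is changed is the substituent on the methylene carbon: a 3-furyl group, a five-membered ring with one oxygen, joined through a ring carbon, in the 3-furyl member, and a trifluoromethyl group in the trifluoromethyl member. On the left-hand side this group stands two bonds from C2, and it holds no atom of the bonds that form. On the right-hand side the methylene carbon still joins it to C2, now a ring atom bonded to N7.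

The reaction energies compared are electronic ones, for the gas phase; the same structures, those optimised at B3LYP-D3(BJ)/def2-SVP, are used at both levels; a reaction energy is, for both members, the difference between the separate, relaxed molecules of the two sides, left-hand side subtracted from right-hand side; lower means further towards the negative; at 1.0 kcal/mol or less apart, two reaction energies are too close to call.

At B3LYP-D3(BJ)/def2-SVP the reaction energy of the 3-furyl member is -72.8 kcal/mol and that of the trifluoromethyl member -72.3 kcal/mol, 0.5 kcal/mol from each other: no lower member is named.

For the reaction energy at B3LYP-D3(BJ)/def2-TZVP the calculation returns -65.1 kcal/mol for the 3-furyl member and -64.0 kcal/mol for the trifluoromethyl member: a difference of 1.1 kcal/mol, and the 3-furyl member lies lower.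

The difference, the trifluoromethyl member's reaction energy less the 3-furyl member's, is itself a reaction energy: that of a formal exchange, the trifluoromethyl member's reaction run forwards and the 3-furyl member's run backwards.

From B3LYP-D3(BJ)/def2-SVP to B3LYP-D3(BJ)/def2-TZVP, +7.7 kcal/mol is the shift of the 3-furyl member's reaction energy and +8.3 kcal/mol that of the trifluoromethyl member's; with its sign, the difference is +0.5 kcal/mol before and +1.1 kcal/mol after the change, 0.6 kcal/mol apart.

For this class the count runs over 420 pairs, which draw on 327 reactions: this change of level shifts a reaction energy by 8.3 kcal/mol and the difference within a pair by 0.5 kcal/mol, median sizes; in eight pairs out of ten the difference changes by at most 0.9 kcal/mol; a lower member is named at B3LYP-D3(BJ)/def2-SVP in 264 pairs; at B3LYP-D3(BJ)/def2-TZVP that member stays lower in 236, gives way in none, and the call is too close in 28; the pairs counted for the class include this pair.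

Given a further pair from this class, take the difference at B3LYP-D3(BJ)/def2-TZVP to be its value at B3LYP-D3(BJ)/def2-SVP: within 0.9 kcal/mol of that value eight times out of ten; the lower member stays the lower in 236 of 264 pairs that can be ranked; one reaction energy alone shifts by 8.3 kcal/mol in the median, at least double the 0.5 kcal/mol of a difference; whether either level is right in itself, these counts do not say.

This pair: a change of 0.6 kcal/mol in the difference, within the 0.9 kcal/mol that covers eight pairs in ten; the call is too close at B3LYP-D3(BJ)/def2-SVP; at B3LYP-D3(BJ)/def2-TZVP the lower reaction energy belongs to the 3-furyl member.

How often such an estimate holds was counted on some computed cases of the class; for further cases it may hold less often.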